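In `C1CC1[N+:2](=[CH2:5])[O-:7].COC(=O)[C:6]#[N:1]>>COC(=O)[C:6]1=[N:1][CH2:5][N:2](C2CC2)[O:7]1`, C5-N1 forms and O7-C6 forms, so that the two ends of the chain C5, N2, O7 are tied to the two atoms of a triple bond; no bond breaks outright, while C5-N2 drops to a single bond and N1-C6 drops to a double bond. One molecule is a nitrone. In it C5 is a methylene end, double-bonded to N2, and O7 is singly bonded to N2; N2 carries the formal positive charge and O7 the formal negative charge. A cyclopropyl group sits on N2, the atom between C5 and O7. The other molecule is methyl cyanoformate. Its cyano group consists of C6 triple-bonded to N1, with N1 terminal and C6 attached to the carbonyl carbon of the methyl ester group. The product holds a new five-membered ring closed by the two new bonds, with no formal charges left on it: C6 now bears O7 beside the ester group, and N1 bears the methylene carbon C5.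

32 reactions that we have computed ourselves make up a card (a summary in numbers, counted over reactions of one class) of this reaction's class: each is, as drawn, a 1,3-dipolar cycloaddition of a nitrone to a nitrile; they all pair a nitrone with a cyanoformate ester, a carbamoyl cyanide, a sulfonyl cyanide or an N,N-disubstituted cyanamide. Energies are electronic energies at ωB97M-V/def2-TZVP//B3LYP-D3(BJ)/def2-SVP in the gas phase; a barrier counts from the separated molecules. The card's barriers: median 7.8 kcal/mol; eight in ten from 3.2 kcal/mol to 12.9 kcal/mol. With each member left out in turn, the median of the others misses its barrier by 3.6 kcal/mol on the mean and comes within two kcal/mol for 19% of them. For this reaction, left out of the count, the card says 7.4 kcal/mol. Computed for this reaction itself, the barrier is 9.4 kcal/mol. Of the card's barriers eight in ten fill a range, and this one lies inside it. The estimate stands 2.0 kcal/mol too low, which is smaller than the 3.6 kcal/mol that the card errs by on the mean. At the saddle point, C5-N1 measures 1.98 Å to 2.14 Å in eight of ten of the card's reactions, 2.07 Å by the card's estimate and 1.95 Å in the calculation; O7-C6 measures 1.76 Å to 1.98 Å in eight of ten of the card's reactions, 1.82 Å by the card's estimate and 1.90 Å in the calculation.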